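The trifluoromethyl member is `CC[C:6]#[N+:8][CH2-:4].C[C:5](C)=[CH:7]C(F)(F)F>>CC[C:6]1=[N:8][CH2:4][C@@H:7](C(F)(F)F)[C:5]1(C)C`, and the ethyl member is `CC[C:6]#[N+:8][CH2-:4].CC[CH:7]=[C:5](C)C>>CC[C:6]1=[N:8][CH2:4][C@@H:7](CC)[C:5]1(C)C`. The pair shown is made of two reactions of a single class: each time, from left to right as drawn, a 1,3-dipolar cycloaddition of a nitrile ylide to an alkene.

Both members start from one and the same molecule, `CC[C:6]#[N+:8][CH2-:4]`, in which C6 carries an ethyl group and a triple bond to N8, and N8 is bonded to the methylene carbon C4, with a positive formal charge on N8 and a negative one on C4. Each left-hand side also holds an alkene whose C5 carries two methyl groups and whose C7 carries one hydrogen and the varied group. On the right-hand side of each member stands a single molecule without formal charges. That molecule contains a five-membered ring of four carbons and one nitrogen. The right-hand side has two bonds that the left-hand side has not: C6-C5 and C4-C7. No connection between two atoms is gone as drawn: C5-C7 drops to a single bond, and the triple bond at the nitrile carbon stands as a carbon-nitrogen double bond in the ring. The one group that is changed is the substituent on C7: a trifluoromethyl group in the trifluoromethyl member, an ethyl group in the ethyl member. It sits directly on C7, an atom whose bonds change, on both sides: on an alkene carbon on the left, on the ring carbon bonded to C4 and C5 on the right.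

Gas phase and electronic energy are common to the four reaction energies; a reaction energy is, for both members, the difference between the separate, relaxed molecules of the two sides, left-hand side subtracted from right-hand side; lower means more negative or less positive, and a lower member is named only where the two differ by more than 1.0 kcal/mol; reactants and products keep the structures optimised at B3LYP-D3(BJ)/def2-SVP, at whichever level their energy is computed. For the reaction energy at B3LYP-D3(BJ)/def2-SVP the calculation returns -72.2 kcal/mol for the trifluoromethyl member and -69.4 kcal/mol for the ethyl member: a difference of 2.8 kcal/mol, and the trifluoromethyl member lies lower. The trifluoromethyl member's reaction energy at ωB97M-V/def2-TZVP amounts to -78.4 kcal/mol, the ethyl member's to -76.9 kcal/mol: the trifluoromethyl member is lower in reaction energy by 1.5 kcal/mol. Subtracting the trifluoromethyl member's reaction energy from the ethyl member's gives the energy of a formal exchange: the ethyl member's reaction forwards, the trifluoromethyl member's backwards. On going from B3LYP-D3(BJ)/def2-SVP to ωB97M-V/def2-TZVP the reaction energy of the trifluoromethyl member shifts by -6.2 kcal/mol, the one of the ethyl member by -7.5 kcal/mol: the difference goes from +2.8 kcal/mol to +1.5 kcal/mol, a change of 1.3 kcal/mol. For this class the count runs over 328 pairs, which draw on 315 reactions: 0.5 kcal/mol is the median size of a difference's change, 6.4 kcal/mol that of a reaction energy's shift; in eight pairs out of ten the change is 1.1 kcal/mol or less; ranking is possible at B3LYP-D3(BJ)/def2-SVP for 225 pairs: at ωB97M-V/def2-TZVP the ranking comes out the same in 201, opposite in none, too close to call in 24; the pairs counted for the class include this pair. For a pair of the class that was not counted, carry the difference at B3LYP-D3(BJ)/def2-SVP over unchanged; eight times out of ten the difference at ωB97M-V/def2-TZVP lies within 1.1 kcal/mol of that; of the 225 ranked pairs the ranking survives in 201; one reaction energy alone shifts by 6.4 kcal/mol in the median, at least double the 0.5 kcal/mol of a difference; the accuracy of either level is not what these counts test. The rule, applied to this pair, misses by 1.3 kcal/mol, outside the 1.1 kcal/mol allowed; the ranking is the same both times: the trifluoromethyl member lies lower at B3LYP-D3(BJ)/def2-SVP and at ωB97M-V/def2-TZVP.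

How often such an estimate holds was counted on some computed cases of the class; for further cases it may hold less often.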